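The five-membered ring of `CO[c:7]1o[cH:9][cH:1][cH:2]1` carries a methoxy group on C7, next to the ring oxygen, and C9, on the other side of that oxygen, bears a hydrogen. In `C1COC(C[CH:5]=[O:8])O1` the aldehyde carbon C5 bears O8 and a hydrogen, and a methylene group links C5 to a five-membered ring that holds two oxygens.

What do these two molecules make of each other? The step as drawn is `CO[c:7]1o[cH:9][cH:1][cH:2]1.C1COC(C[CH:5]=[O:8])O1>>CO[C@:7]12O[C@H:9]([CH:1]=[CH:2]1)[O:8][C@@H:5]2CC1OCCO1`. As drawn, from left to right, this step is a hetero-Diels-Alder reaction of a diene with a heterodienophile.

Which bonds change? Two bonds form, C7-C5 and C9-O8. C5-O8, C7-C2 and C9-C1 drop to single bonds, and C2-C1 rises to a double bond.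

Where was the saddle point found? The saddle point and the minima on both sides were optimised at B3LYP-D3(BJ)/def2-SVP. At the saddle point the reacting atoms form a ring of six atoms, and the shape is endo. Every other level here is a single point on those geometries.

What does a change of level do to the barrier? The setting, unless another is named: electronic energy, B3LYP-D3(BJ)/def2-SVP, the gas phase, with a barrier measured from the separated molecules. The opening single point keeps a name from the geometry's own level, and there going from B3LYP-D3(BJ)/def2-SVP to B3LYP/6-31G(d)//B3LYP-D3(BJ)/def2-SVP, in electronic energy in the gas phase, raises the barrier, counted from the separated molecules, by 6.1 kcal/mol. A new name enters next: going from B3LYP-D3(BJ)/def2-SVP to M06-2X/6-311+G(d,p)//B3LYP-D3(BJ)/def2-SVP, in electronic energy in the gas phase, raises the barrier, counted from the separated molecules, by 2.1 kcal/mol. Third in line, going from B3LYP-D3(BJ)/def2-SVP to PBE0-D3(BJ)/def2-TZVP//B3LYP-D3(BJ)/def2-SVP, in electronic energy in the gas phase, moves the barrier, counted from the separated molecules, by 0.4 kcal/mol: the two values count as about the same. In the last pair of single points the names share their stem. For the first of them, going from B3LYP-D3(BJ)/def2-SVP to ωB97M-V/def2-TZVP//B3LYP-D3(BJ)/def2-SVP, in electronic energy in the gas phase, raises the barrier, counted from the separated molecules, by 2.3 kcal/mol. For the second, going from B3LYP-D3(BJ)/def2-SVP to ωB97X-D/def2-SVP//B3LYP-D3(BJ)/def2-SVP, in electronic energy in the gas phase, raises the barrier, counted from the separated molecules, by 2.1 kcal/mol.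

How high is the barrier itself at each of these levels? On the geometries optimised at B3LYP-D3(BJ)/def2-SVP, the saddle point's and those of the minima on both sides, the barrier in electronic energy above the separated molecules in the gas phase comes to 22.0 kcal/mol at B3LYP-D3(BJ)/def2-SVP, 28.1 kcal/mol at B3LYP/6-31G(d), 24.1 kcal/mol at M06-2X/6-311+G(d,p), 21.6 kcal/mol at PBE0-D3(BJ)/def2-TZVP, 24.3 kcal/mol at ωB97M-V/def2-TZVP and 24.1 kcal/mol at ωB97X-D/def2-SVP.

And what separates the two sides of the step, taken in the same order of levels? The geometry's own level gives a 2.1 kcal/mol reaction energy at B3LYP-D3(BJ)/def2-SVP in the gas phase, in electronic energy, between the separate, relaxed molecules of the two sides. Beside it stands a 6.8 kcal/mol reaction energy at B3LYP/6-31G(d)//B3LYP-D3(BJ)/def2-SVP in the gas phase, in electronic energy, between the separate, relaxed molecules of the two sides. The next single point yields a -1.9 kcal/mol reaction energy at M06-2X/6-311+G(d,p)//B3LYP-D3(BJ)/def2-SVP in the gas phase, in electronic energy, between the separate, relaxed molecules of the two sides, and the one after it yields a -2.4 kcal/mol reaction energy at PBE0-D3(BJ)/def2-TZVP//B3LYP-D3(BJ)/def2-SVP in the gas phase, in electronic energy, between the separate, relaxed molecules of the two sides. The last pair comes to a -2.4 kcal/mol reaction energy at ωB97M-V/def2-TZVP//B3LYP-D3(BJ)/def2-SVP in the gas phase, in electronic energy, between the separate, relaxed molecules of the two sides and a -1.6 kcal/mol reaction energy at ωB97X-D/def2-SVP//B3LYP-D3(BJ)/def2-SVP in the gas phase, in electronic energy, between the separate, relaxed molecules of the two sides.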